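What sits at the reacting atoms as drawn? In `C=N[CH:3]([OH:5])[C:7](=C)[CH:4]=[O:6]>>C=[C:7]=[CH:4][OH:6].C=N[CH:3]=[O:5]`, C3 carries a hydroxyl group, a hydrogen and the nitrogen of an imine with a methylene end, and its neighbour C7 carries a methylene group through a double bond and the aldehyde carbon C4, whose oxygen is O6. A hydrogen-oxygen bond forms, a carbon-carbon bond breaks, a hydrogen-oxygen bond breaks, a carbon-carbon single bond becomes a double bond, a carbon-oxygen single bond becomes a double bond and a carbon-oxygen double bond becomes a single bond: this pattern the step shares with the other members of its class, steps that start from one molecule, all from two public data sets, all recomputed alike. In the steps of one class the same bonds change and the same ones share an atom; the members have at most 10 non-hydrogen atoms.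

Which bonds change, and between which atoms? The hydroxyl hydrogen H5 passes from O5 to the aldehyde oxygen: O5-H5 breaks and O6-H5 forms. C7-C3 breaks, and the one molecule parts into two. C3-O5 rises to a double bond, C4-C7 rises to a double bond, and C4-O6 drops to a single bond.

What are the two fragments? The first, `C=[C:7]=[CH:4][OH:6]`, is an allene: C7 bears double bonds to C4 and to its methylene carbon, and C4 bears the hydroxyl group made of O6 and the former H5. The second, `C=N[CH:3]=[O:5]`, is an imine with a formyl group on its nitrogen, with C3 as the formyl carbon.

What shape do the reacting atoms take between these ends? At the saddle point they form a ring of six atoms.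

The geometries come from B3LYP-D3(BJ)/def2-SVP; the barriers, electronic energies in the gas phase, count from the minimum at the reactant end of the path. The barrier of this step: 45.3 kcal/mol at B3LYP/def2-SVP; 45.2 kcal/mol at B3LYP-D3(BJ)/def2-SVP; the move, -0.1 kcal/mol. Eight of ten of the 36 steps of its class computed alike show a move between -0.8 kcal/mol and 0.0 kcal/mol, with a median of -0.5 kcal/mol: this step lies inside that span. A small median move, -0.5 kcal/mol: the allowance is what to mind; for a next step of this class computed alike, add the class's median to its barrier at B3LYP/def2-SVP and allow 0.5 kcal/mol either way for the barrier at B3LYP-D3(BJ)/def2-SVP: it held in eight of ten or more of these steps. This step's own barriers, 45.3 kcal/mol at B3LYP/def2-SVP and 45.2 kcal/mol at B3LYP-D3(BJ)/def2-SVP, differ by 0.1 kcal/mol; the sum with the median, 44.8 kcal/mol, is 0.4 kcal/mol off, within the allowance; on this step the median added makes the miss larger, not smaller. The 36 steps counted include this step. With the geometries unchanged, a better level, ωB97M-V/def2-TZVP, gives this step a barrier of 52.4 kcal/mol.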